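`CC(=O)N(C)c1ccc(-[c:6]2[n:3][n:7][n:2](C)[n:5]2)cc1`

I read the drawing before anything else. C6 carries a benzene ring, and that ring holds an amide nitrogen in the para position. That nitrogen bears a methyl group and an acetyl group. N2 carries a methyl group of its own. N5 is bonded to both C6 and N2. N3 and N7 bear no substituent, and they are bonded to each other. The ring has five atoms.

Here is the step: `CC(=O)N(C)c1ccc(-[c:6]2[n:3][n:7][n:2](C)[n:5]2)cc1>>CC(=O)N(C)c1ccc([C:6]#[N+:5][N-:2]C)cc1.[N:3]#[N:7]`. The step drawn here, read from left to right, is a loss of dinitrogen from a 2,5-disubstituted tetrazole to a nitrile imine. Two bonds break, C6-N3 and N2-N7. I see no bond forming in the drawing. N3 and N7 leave as dinitrogen. C6, N5 and N2 stay joined in the nitrile imine, with the aryl group on C6 and the methyl group on N2.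

What should happen? The forecaster thought the aryl group on C6 would lower the barrier somewhat. The forecaster thought breaking the ring would still be costly. The forecaster mistakenly argued that C6-N3 would be the weaker of the two bonds, when the nitrogen-nitrogen bond, N2-N7, is the weaker. It expected the aryl group to stabilize charge at C6 as C6-N3 stretched. The forecaster expected C6-N3 to run ahead of N2-N7. The forecaster reasoned that losing the ring and making a high-energy dipole would leave the reaction uphill. It expected the transition state to resemble the products and to lie late. The forecaster expected one stage, a single passage over one saddle.

I turn to the calculation now. Unless something else is named, an energy here is an electronic energy at B3LYP-D3(BJ)/def2-SVP in the gas phase, and a barrier is counted from the minimum at the reactant end of the path. Charges are IAO charges and bond orders are Wiberg bond orders in the IAO basis.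

I start with C6-N3 and N2-N7 on the climb. 24% into the stretch of the path in which the bonds change, the electronic energy at B3LYP-D3(BJ)/def2-SVP in the gas phase stands at 29.5 kcal/mol above the minimum at the reactant end of the path; C6-N3 is 1.41 Å long (bond order 1.12), N2-N7 is 1.83 Å long (0.74).

In what sequence do C6-N3 and N2-N7 change? The blind forecast that C6-N3 would change before N2-N7 along the path has the numbers leaning against it: they put N2-N7 ahead, though not by enough on every measure for a firm call.

And how many stages does the path have? The forecast that the path would run in one stage holds: along the path the bonds change in one stage.

Where does the transition state lie? The transition state lies at 55% of the stretch of the path in which the bonds change. The blind forecast that the transition state would be late holds: the two breaking bonds have made 69% of their change in bond order at the transition state, on average: by that measure (under 40% early, over 60% late) it is late; where it lies on the way, in per cent of the stretch, is another measure.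

How high is that saddle? The calculation gives a barrier of 52.4 kcal/mol in electronic energy above the minimum at the reactant end of the path at ωB97M-V/def2-TZVP//B3LYP-D3(BJ)/def2-SVP in the gas phase. Beside it stands a barrier of 44.4 kcal/mol in electronic energy above the minimum at the reactant end of the path at B3LYP-D3(BJ)/def2-SVP in the gas phase. The blind forecast of 42.0 kcal/mol for the barrier in electronic energy above the minimum at the reactant end of the path at B3LYP-D3(BJ)/def2-SVP in the gas phase was 2.4 kcal/mol too low.

Then I return to C6-N3 and N2-N7. 99% into the stretch of the path in which the bonds change, the electronic energy at B3LYP-D3(BJ)/def2-SVP in the gas phase stands at 31.8 kcal/mol above the minimum at the reactant end of the path; C6-N3 is 2.46 Å long (bond order 0.07), N2-N7 is 2.58 Å long (0.07). At 99% of that stretch the path is not yet at its end: the energy there lies 5.9 kcal/mol above the minimum at the product end of the path. The step has a 25.9 kcal/mol reaction energy in electronic energy between the minima at the two ends of the path at B3LYP-D3(BJ)/def2-SVP in the gas phase.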